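The forecaster thought straight away of the methylene carbon as the end that would attack. The reaction as drawn is `COC(=O)[N-:1][N+:7](C)=[CH2:5].Clc1ccc([C:6]#[CH:2])cc1>>COC(=O)[N:1]1[N:7](C)[CH2:5][CH:2]=[C:6]1c1ccc(Cl)cc1`. As drawn, from left to right, this step is a 1,3-dipolar cycloaddition of an azomethine imine to an alkyne. Partner A is `[CH2:5]=[N+:7](C)[N-:1]C(=O)OC`, which bears N1, C5 and N7, and partner B is `[CH:2]#[C:6]c1ccc(Cl)cc1`, which bears C2 and C6. Partner A carries a formal minus charge on N1, which also bears the ester group, and a formal plus charge on N7, which bears a methyl group and is doubly bonded to the methylene carbon C5. Partner B has the chlorophenyl ring on C6, while C2 is the terminal carbon with its hydrogen. Two bonds form, C5-C2 and N1-C6. The product holds a five-membered ring with two adjacent nitrogens. It draws C2-C6 as a double bond and C5-N7 as a single bond.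

The forecaster mistook C5 for the more nucleophilic end, which in an azomethine imine is the terminal nitrogen, here N1. On that premise, it expected C5 to attack C2 and to leave the developing charge on C6 beside the chlorophenyl ring. In the same vein, the forecaster judged N1 a poorer partner because it was delocalized into the ester carbonyl. The forecaster concluded that C5-C2 would be well advanced at the transition state and that N1-C6 would still be long. For the height of the climb, the forecaster argued that the ester group would lower the highest occupied orbital of a stabilised dipole. The forecaster assumed that the aryl alkyne would be an unactivated partner. It also assumed that alkynes would react with higher barriers than alkenes. The forecaster expected the ring formation to release a great deal of energy, and it concluded that the transition state would be early.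

How long are the two forming bonds at the saddle point? The optimised transition state has C5-C2 at 2.09 Å at the transition state. The forecast of 2.20 Å for C5-C2 is 0.11 Å longer than the calculated value and counts as a hit. The same structure has N1-C6 at 2.64 Å. The forecast of 2.65 Å for N1-C6 is 0.01 Å longer than the calculated value and counts as a hit. For scale, the finished molecule has C5-C2 at 1.51 Å at the product end of the path and N1-C6 at 1.43 Å.

Now for the course of the step as a whole. The path runs in one stage. The bond orders are of Wiberg's kind, in the IAO basis and the charges are IAO charges, at B3LYP-D3(BJ)/def2-SVP. How far has each bond come, and in which sequence? The two new bonds stand at a bond order of 0.38 for C5-C2 at the transition state and a bond order of 0.14 for N1-C6. The two bonds already present in the partners stand at a bond order of 1.37 for C5-N7 and a bond order of 2.47 for C2-C6. Along the path C5-C2 changes before N1-C6. C5-C2 has covered 38% of the way to its product bond order at the transition state, and N1-C6 has covered 14% of the way to its product bond order. The two forming bonds have made 26% of their change in bond order on average, with a synchronicity of 0.54 at the transition state. The blind forecast that the transition state would be early holds: the saddle point is early.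

Does charge pass from one partner to the other? The calculation places a net charge of 0.01 e on partner A at the transition state and a net charge of -0.01 e on partner B at the transition state.

That leaves the energy of the step. Energies are given in electronic energy at ωB97M-V/def2-TZVP//B3LYP-D3(BJ)/def2-SVP in the gas phase and a barrier is counted from the complex of the two partners, unless something else is named. From one end of the path to the other, the calculation gives a reaction energy of -52.6 kcal/mol at ωB97M-V/def2-TZVP//B3LYP-D3(BJ)/def2-SVP in the gas phase, in electronic energy, between the minima at the two ends of the path. The step itself has to pass a 16.6 kcal/mol barrier at ωB97M-V/def2-TZVP//B3LYP-D3(BJ)/def2-SVP in the gas phase, in electronic energy, above the complex of the two partners. The blind forecast of 17.0 kcal/mol for the barrier in electronic energy above the complex of the two partners at ωB97M-V/def2-TZVP//B3LYP-D3(BJ)/def2-SVP in the gas phase lies 0.4 kcal/mol over the calculated value and counts as a hit.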